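A: Start at the reactant end, with every bond still as drawn. The molecule is `[H]/N=C/[C:7]12O[C:9]1(C)[CH:3]=[CH:8]2`. C7 and C9 are bonded to each other, and one oxygen bridges them, so there is a three-membered ring. The same two carbons also sit in a four-membered ring, closed by C3 and C8. C7 carries the imine side chain and C9 carries the methyl group.

B: And at the other end?

A: `[H]/N=C/[c:7]1o[c:9](C)[cH:3][cH:8]1`. The oxygen is still attached to both C7 and C9, the side chain and the methyl group are where they were, and what remains is a single five-membered ring.

B: Then the bookkeeping is short. C7-C9 breaks. Anything else on the list?

A: Three ring bonds change their order, namely C7-C8, C8-C3 and C9-C3. Nothing new forms.

B: So here are my questions. Do these changes come in one go or in separate phases? Where on the path does the transition state sit? How high is the climb?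

A: On the shape of the path, along the path the bonds change in one stage.

B: Then let us walk along it with our eyes on the bond shared by the two small rings. What are the conventions?

A: For the energies, barriers are counted from the minimum at the reactant end of the path; unless something else is named they are given in electronic energy, in the gas phase, at B3LYP-D3(BJ)/def2-SVP. For the bonds, by bond order is meant the Wiberg bond order in the IAO basis.

B: Fine. Take a point in the middle part of the stretch and look at the distance between the two bridgehead carbons.

A: In the calculation, at 45% of the stretch of the path in which the bonds change the electronic energy at B3LYP-D3(BJ)/def2-SVP in the gas phase is 19.8 kcal/mol above the minimum at the reactant end of the path, with C7-C9 at 1.75 Å (bond order 0.68).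

B: Next I want the top. Where does it lie?

A: On the computed path, the transition state comes at 90% of the stretch of the path in which the bonds change.

B: And how does that count in terms of bond change?

A: Here judged by how far the bond changes have come, the transition state is late.

B: Now the end of the stretch, same bond, same two carbons. What do distance and bond order look like there, and what is the energy?

A: The computed path shows that at 99% of the stretch of the path in which the bonds change the electronic energy at B3LYP-D3(BJ)/def2-SVP in the gas phase is 29.3 kcal/mol above the minimum at the reactant end of the path, with C7-C9 at 2.01 Å (bond order 0.16).

B: That leaves the height of the saddle point itself.

A: The optimised transition state has a barrier in electronic energy above the minimum at the reactant end of the path at B3LYP-D3(BJ)/def2-SVP in the gas phase that comes to 30.2 kcal/mol.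

B: Is there a second value on the same geometries?

A: Yes, a single-point calculation yields a barrier in electronic energy above the minimum at the reactant end of the path at ωB97M-V/def2-TZVP//B3LYP-D3(BJ)/def2-SVP in the gas phase that comes to 33.8 kcal/mol.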